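Student: People quote "the barrier" of a reaction as if there were one number, so what is the barrier when these two molecules combine?

Tutor: Begin with the molecules themselves. In `O=[C:5]=[CH:6]F`, C5 carries the oxygen and is doubly bonded to C6, and C6 bears a fluorine atom and a hydrogen. In `O=[C:7]=[CH:4]C(F)(F)F`, C7 carries the oxygen and is doubly bonded to C4, and C4 bears the trifluoromethyl group and a hydrogen. The product `O=[C:7]1[C@H:6](F)[C:5](=O)[C@H:4]1C(F)(F)F` has a four-membered ring of carbon atoms, with its two carbonyl groups across the ring from each other. Two bonds form, C6-C7 and C5-C4. C6-C5 drops to a single bond, and C4-C7 drops to a single bond.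

The step drawn here, read from left to right, is a [2+2] cycloaddition of two ketenes to a cyclobutane-1,3-dione.

How high is the barrier of this step? And once a number is on the table, what kind of energy is it, at which level, and in which medium? How far does the number move when one of these choices changes?

Energies are given in electronic energy at ωB97M-V/def2-TZVP//B3LYP-D3(BJ)/def2-SVP in the gas phase, unless something else is named, and a barrier is counted from the separated molecules. On that footing, the saddle point of this step has a barrier of 16.5 kcal/mol in electronic energy above the separated molecules at ωB97M-V/def2-TZVP//B3LYP-D3(BJ)/def2-SVP in the gas phase.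

Now keep the saddle point and change the kind of energy, one term at a time. The first term brings a barrier of 17.8 kcal/mol in electronic energy with zero-point energy above the separated molecules at ωB97M-V/def2-TZVP//B3LYP-D3(BJ)/def2-SVP in the gas phase. The next stage is a barrier of 17.2 kcal/mol in enthalpy above the separated molecules at ωB97M-V/def2-TZVP//B3LYP-D3(BJ)/def2-SVP in the gas phase.

For this step, the calculation then arrives at a barrier of 29.8 kcal/mol in free energy (harmonic, 1 atm) above the separated molecules at ωB97M-V/def2-TZVP//B3LYP-D3(BJ)/def2-SVP in the gas phase. The free energy of activation is the gap between the saddle point and the separated molecules in their standard state, and it is the quantity that enters a rate constant.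

The next choice concerns the low modes. That choice brings a barrier of 30.5 kcal/mol in free energy (low modes after Grimme, 1 atm) above the separated molecules at ωB97M-V/def2-TZVP//B3LYP-D3(BJ)/def2-SVP in the gas phase.

The remaining choice is the standard state. Changing it gives a barrier of 27.9 kcal/mol in free energy (harmonic, 1 M) above the separated molecules at ωB97M-V/def2-TZVP//B3LYP-D3(BJ)/def2-SVP in the gas phase and a barrier of 28.6 kcal/mol in free energy (low modes after Grimme, 1 M) above the separated molecules at ωB97M-V/def2-TZVP//B3LYP-D3(BJ)/def2-SVP in the gas phase.

Next, return to the bare electronic energy, keep the geometries and change the method. On the geometries optimised at B3LYP-D3(BJ)/def2-SVP, the saddle point's and those of the minima on both sides, the barrier in electronic energy above the separated molecules in the gas phase comes to 13.3 kcal/mol at B3LYP-D3(BJ)/def2-SVP, 11.8 kcal/mol at PBE0-D3(BJ)/def2-TZVP, 16.4 kcal/mol at ωB97X-D/6-311+G(d,p) and 16.5 kcal/mol at ωB97M-V/def2-TZVP. Set beside the level of the geometries themselves, going from B3LYP-D3(BJ)/def2-SVP to PBE0-D3(BJ)/def2-TZVP//B3LYP-D3(BJ)/def2-SVP, in electronic energy in the gas phase, lowers the barrier, counted from the separated molecules, by 1.5 kcal/mol. On the same comparison, going from B3LYP-D3(BJ)/def2-SVP to ωB97X-D/6-311+G(d,p)//B3LYP-D3(BJ)/def2-SVP, in electronic energy in the gas phase, raises the barrier, counted from the separated molecules, by 3.1 kcal/mol.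

The medium comes at the end, with two continuum models for each of two solvents. For the first solvent, going from the gas phase to a conductor-like polarizable continuum model of acetonitrile at B3LYP-D3(BJ)/def2-SVP, in electronic energy, lowers the barrier, counted from the separated molecules, by 7.6 kcal/mol. With the second model of that solvent, going from the gas phase to the SMD (solvation model based on density) continuum model of acetonitrile at B3LYP-D3(BJ)/def2-SVP, in electronic energy, lowers the barrier, counted from the separated molecules, by 8.4 kcal/mol. For the other solvent, going from the gas phase to a conductor-like polarizable continuum model of toluene at B3LYP-D3(BJ)/def2-SVP, in electronic energy, lowers the barrier, counted from the separated molecules, by 4.0 kcal/mol. With its second model, going from the gas phase to the SMD (solvation model based on density) continuum model of toluene at B3LYP-D3(BJ)/def2-SVP, in electronic energy, lowers the barrier, counted from the separated molecules, by 3.9 kcal/mol.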